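Begin with what the forecaster could see, and what stayed hidden from it. It had the structures, the bonds that change, the level and the medium, and it had no number of the calculation at all. You start from the same place: `[H]/N=[C:5](\[O:6][C:3](C)=O)[CH:1](C)C>>C[C:3](=O)[CH:1](C)C.N=[C:5]=[O:6]`.

Read the drawing with me. C5 carries the nitrogen, the oxygen O6 and the isopropyl carbon C1. O6 carries the acetyl carbon C3. In this step C1-C3 forms, C1-C5 breaks, C3-O6 breaks, and C5-O6 rises to a double bond. The reacting atoms C1, C5, O6 and C3 make a ring of four atoms at the transition state.

What can you reason from that alone? The forecaster reasoned that orbital overlap for a shift across the carbon-oxygen unit would be poor in so small a ring. It thought that a secondary carbon such as C1 would migrate somewhat more readily than a methyl group. The forecaster judged that the acetyl carbonyl could take up electron density while the ester oxygen departed. It concluded that the barrier would still stand well above those of pericyclic steps with larger rings. Both C1-C5 and C3-O6 should be clearly stretched at the transition state. The forecaster expected bond making and bond breaking to stay in balance, and it concluded that the transition state would lie centrally.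

Now to the calculation. How high is the climb? Take the convention now: energies are given in electronic energy at ωB97M-V/def2-TZVP//B3LYP-D3(BJ)/def2-SVP in the gas phase, unless something else is named, and a barrier is counted from the minimum at the reactant end of the path. The calculation gives a barrier of 87.7 kcal/mol in electronic energy above the minimum at the reactant end of the path at ωB97M-V/def2-TZVP//B3LYP-D3(BJ)/def2-SVP in the gas phase. The blind forecast of 52.0 kcal/mol for the barrier in electronic energy above the minimum at the reactant end of the path at ωB97M-V/def2-TZVP//B3LYP-D3(BJ)/def2-SVP in the gas phase was 35.7 kcal/mol too low. Next comes a -0.9 kcal/mol reaction energy in electronic energy between the minima at the two ends of the path at ωB97M-V/def2-TZVP//B3LYP-D3(BJ)/def2-SVP in the gas phase.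

How many stages does the path have? The path has a single stage. At the saddle point you find a single imaginary frequency of 702i cm-1. Which motion carries it? Of the stretching of the three forming and breaking bonds in the imaginary mode, C1-C5 makes up 51%.

Turn to the geometry, and start with C1-C5, where the optimised structures have C1-C5 at 1.51 Å at the reactant end of the path and C1-C5 at 2.07 Å at the transition state. The forecast of 2.10 Å for C1-C5 was 0.03 Å too long, which counts as a hit. On the acetyl side the structures have C3-O6 at 1.36 Å at the reactant end of the path and C3-O6 at 1.92 Å at the transition state. The forecast of 1.90 Å for C3-O6 was 0.02 Å too short, which counts as a hit. The new bond appears as C1-C3 at 2.03 Å and C1-C3 at 1.53 Å at the product end of the path.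

Now the electrons. Charges are IAO charges and bond orders are Wiberg bond orders in the IAO basis, at B3LYP-D3(BJ)/def2-SVP. For the migrating carbon you read -0.11 e on C1 at the reactant end of the path and -0.20 e on C1 at the transition state. The oxygen of the ring shows -0.36 e on O6 at the reactant end of the path and -0.44 e on O6 at the transition state.

How far have the bonds come? The saddle point carries a C1-C3 bond order of 0.37, a C1-C5 bond order of 0.40 and a C3-O6 bond order of 0.27. Within the ring there is also a C5-O6 bond order of 1.45. Measured against the two ends, C1-C3 has made 39% of its change in bond order, C1-C5 has made 59% of its change in bond order, and C3-O6 has made 74% of its change in bond order. Bond breaking thus runs ahead of bond making, whereas the forecaster expected the two to stay in balance. Along the path C1-C3 lags behind C3-O6. On average the three forming and breaking bonds stand at 57% of their change in bond order at the transition state. The step comes with a synchronicity of 0.84 at the transition state.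

Where, then, does the transition state lie between the two ends of the path? The blind forecast that the transition state would be central holds: this is a central transition state.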